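A: Here is our acid. `O[C:9](=[O:5])[C:8]1([F:4])[CH2:1][CH2:7][N:6]([C@@H:10]2CC[C@@]3(Cc4ccccc4Oc4ccccc43)C2)[CH2:3][CH2:2]1`

B: The origin of both energies and geometries is OrbMol v2, which is a neural network potential.

A: Start at the far end, with the pair of benzene rings. An oxygen links them on one side, and they are also joined through a methylene group and a spiro carbon, which closes a third ring between them.

B: That spiro carbon also belongs to a cyclopentane ring. Walk along that ring to C10, the carbon that carries one hydrogen and is bonded to N6.

A: N6 belongs to the ring C1-C7-N6-C3-C2-C8. Opposite N6, C8 carries F4 and the carboxylic acid carbon C9, with O5 as its carbonyl oxygen. What moves here?

B: The step is a piperidine ring passing out of its chair.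

A: How do the groups on N6 and C8 stand at the start?

B: In the chair, C10 on N6 is axial, C9 on C8 is equatorial and F4 on C8 is axial. A chair with an axial group need not be the lower of the ring's two chairs.

A: Where does the ring go from there, and does the acid group stay still?

B: A chair lies at the start and a boat-like form at the end. A turn about C9-C8 comes with the motion.

A: Does N6 change its shape on the way?

B: The total of the bond angles around N6 goes from about 335° in the chair to 336° at the saddle and to about 335° in the boat-like form.

A: What about the energies along this path?

B: The potential was built to copy ωB97M-V with def2-TZVPD.

A: Where do we count from, and how tall is the barrier?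

B: Gas-phase electronic energy is meant, measured from the starting form. The path opens with a climb of 9.5 kcal/mol to the saddle point. One initial conformer underlies the barrier.

A: And the far end of the path?

B: The end lies 7.2 kcal/mol above the start. The boat-like form faces a return barrier of 2.3 kcal/mol.

A: Does the walk go on from there?

B: The step stops before the opposite chair, which was not computed.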